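When people quote "the barrier" of this step, how can one saddle point carry several different numbers?

Two bonds form in `C/[N+:4]([O-:7])=[CH:9]/c1ccccc1Cl.FC(F)(F)C[C:6]#[CH:1]>>C[N:4]1[O:7][C:6](CC(F)(F)F)=[CH:1][C@H:9]1c1ccccc1Cl`: C9-C1 and O7-C6. Read the labels on the left side. C9 is the carbon of the carbon-nitrogen double bond and carries the chlorinated aryl ring; N4 carries a methyl group and the oxygen O7, with a positive formal charge on N4 and a negative one on O7. In the other reactant, C1 is the terminal alkyne carbon, and C6 bears the methylene group that leads to the trifluoromethyl group. In the product, C9-N4 drops to a single bond, and C1-C6 stands as a double bond where the partner had a triple bond. N4, O7, C6, C1 and C9 now make a ring of five atoms. The step drawn here, read from left to right, is a 1,3-dipolar cycloaddition of a nitrone to an alkyne.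

Two things stay open once the structures are read. How high is the saddle point between the separated molecules and this ring? And how does that height respond to the method behind the energy and to the surrounding medium?

We need one convention to start from: unless something else is named, an energy here is an electronic energy at ωB97M-V/def2-TZVP on geometries from B3LYP-D3(BJ)/def2-SVP in the gas phase and a barrier is counted from the separated molecules. On that footing, the calculation finds a 12.1 kcal/mol barrier above the separated molecules, in electronic energy at ωB97M-V/def2-TZVP//B3LYP-D3(BJ)/def2-SVP in the gas phase.

Now keep the saddle point and its neighbouring minima in place and change only the method of the energy. With the saddle point and the minima on both sides kept as optimised at B3LYP-D3(BJ)/def2-SVP, the barrier in electronic energy above the separated molecules in the gas phase comes to 8.4 kcal/mol at B3LYP-D3(BJ)/def2-SVP, 7.1 kcal/mol at PBE0-D3(BJ)/def2-SVP, 10.6 kcal/mol at ωB97X-D/def2-SVP, 15.3 kcal/mol at ωB97X-D/def2-TZVP and 12.1 kcal/mol at ωB97M-V/def2-TZVP. Each of these can be read against the method that produced the geometries. The first comparison is this one: from B3LYP-D3(BJ)/def2-SVP to PBE0-D3(BJ)/def2-SVP//B3LYP-D3(BJ)/def2-SVP the barrier, counted from the separated molecules, falls by 1.3 kcal/mol; both barriers are in electronic energy in the gas phase. Next in line, from B3LYP-D3(BJ)/def2-SVP to ωB97X-D/def2-SVP//B3LYP-D3(BJ)/def2-SVP the barrier, counted from the separated molecules, rises by 2.2 kcal/mol; both barriers are in electronic energy in the gas phase. The third comparison runs the same way: from B3LYP-D3(BJ)/def2-SVP to ωB97X-D/def2-TZVP//B3LYP-D3(BJ)/def2-SVP the barrier, counted from the separated molecules, rises by 6.9 kcal/mol; both barriers are in electronic energy in the gas phase.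

The medium comes last, with the same saddle point again. At B3LYP-D3(BJ)/def2-SVP, in electronic energy, a conductor-like polarizable continuum model of acetonitrile in place of the gas phase raises the barrier, counted from the separated molecules, by 3.7 kcal/mol. A second treatment of that solvent stands beside it: at B3LYP-D3(BJ)/def2-SVP, in electronic energy, the SMD (solvation model based on density) continuum model of acetonitrile in place of the gas phase raises the barrier, counted from the separated molecules, by 3.5 kcal/mol. The second solvent gets the same treatment: at B3LYP-D3(BJ)/def2-SVP, in electronic energy, a conductor-like polarizable continuum model of toluene in place of the gas phase raises the barrier, counted from the separated molecules, by 2.0 kcal/mol. Its second treatment completes the comparison: at B3LYP-D3(BJ)/def2-SVP, in electronic energy, the SMD (solvation model based on density) continuum model of toluene in place of the gas phase raises the barrier, counted from the separated molecules, by 2.3 kcal/mol.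

Where does the step lead? The path closes with a -37.4 kcal/mol reaction energy between the minima at the two ends of the path, in electronic energy at B3LYP-D3(BJ)/def2-SVP in the gas phase. The calculation also gives a -42.8 kcal/mol reaction energy between the minima at the two ends of the path, in electronic energy at ωB97M-V/def2-TZVP//B3LYP-D3(BJ)/def2-SVP in the gas phase.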